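Let us begin with the structures as drawn. The phenyl member starts from `C/[N+:6]([CH2-:1])=[CH:9]/c1ccccc1` and `FC(F)(F)[C:5]#[CH:4]`; the methyl member starts from `C/[N+:6]([CH2-:1])=[CH:9]/C` and the same alkyne. In both ylides the positive nitrogen N6 carries a methyl group and sits between two carbons: C1, a bare methylene end with the formal negative charge, and C9, which bears one hydrogen and the group that varies. On the alkyne, C5 carries the trifluoromethyl group and C4 carries a hydrogen. Which bonds have to be made? C9-C5 forms and C1-C4 forms, and the reacting atoms close a ring of five atoms, giving `CN1CC=C(C(F)(F)F)[C@H]1c1ccccc1` or `C[C@H]1C(C(F)(F)F)=CCN1C`.

Where does the change sit? Directly on C9, an atom that gains a bond. You can now put the questions. What does the swap do to the barrier? What does it do to the bond at C9, and what to the bond at the other end of the ylide?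

A word on conventions: unless something else is named, an energy here is an electronic energy at ωB97M-V/def2-TZVP on geometries from B3LYP-D3(BJ)/def2-SVP in the gas phase, and a barrier is counted from the complex of the two partners. For the barrier, the calculation finds that going from the phenyl member to the methyl member lowers the barrier in electronic energy above the complex of the two partners at ωB97M-V/def2-TZVP//B3LYP-D3(BJ)/def2-SVP in the gas phase by 1.5 kcal/mol, from 2.4 kcal/mol to 0.9 kcal/mol.

Now look at each transition state with me. The group stands on C9. The bond to ask about at once is C9-C5, and the optimised structures tell you that C9-C5 at the transition state of the methyl member, 2.62 Å, is shorter than that bond at the transition state of the phenyl member, 2.66 Å. What about the unsubstituted end? There, C1-C4 at the transition state of the methyl member, 2.66 Å, is longer than that bond at the transition state of the phenyl member, 2.52 Å.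

How far have the bonds come? Note that by bond order is meant the Wiberg bond order in the IAO basis, at B3LYP-D3(BJ)/def2-SVP. In the phenyl case, at the transition state of the phenyl member, C1-C4 and C9-C5 are about equally far along, and likewise C1-C4 and C9-C5 are about equally far along at the transition state of the methyl member. Setting the two side by side, the mean share of their change in bond order that the two forming bonds have made at the transition state of the phenyl member, 14%, and that at the transition state of the methyl member, 9%, are about the same. As for position along the path, the transition state is early in both members. How evenly do all the bonds change? Here the synchronicity at the transition state of the phenyl member, 0.84, is smaller than that at the transition state of the methyl member, 0.93.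

Where does the step end? At the far end of the path, the reaction energy in electronic energy between the minima at the two ends of the path at ωB97M-V/def2-TZVP//B3LYP-D3(BJ)/def2-SVP in the gas phase for the phenyl member, -87.7 kcal/mol, and that for the methyl member, -86.9 kcal/mol, are about the same.

Which distance at the transition state goes along with the barrier in this pair?

In this pair the lower barrier in electronic energy above the complex of the two partners at ωB97M-V/def2-TZVP//B3LYP-D3(BJ)/def2-SVP in the gas phase goes with the longer C1-C4 distance at the transition state.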